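Notes to self on this step: `C[C:6](=N)[CH3:9].C[C:5](N)=[O:8]>>[H]/N=[C:6](/C)[O:8][C:5](C)(N)[CH3:9]`.

The forecaster thought of a methyl transfer coupled to a new carbon-oxygen bond. It pictured C9 leaving C6 as a carbanion-like fragment and settling on C5. The carbonyl electrons would then be pushed onto O8, and O8 would close onto C6. The forecaster reasoned that C6 would be left electron-poor by the loss of its methyl. The forecaster judged the saddle point to be an awkward place for a saturated carbon partly bonded to two carbons at once. Alkyl groups should accept that only very reluctantly. It reasoned that no cationic centre would be there to support a bridging methyl. It argued that C5 would be a poor acceptor since its link to the nitrogen lone pair would have to be given up. The forecaster expected the product to lie uphill because amide conjugation would be lost and a carbon-oxygen double bond would give way to a single bond. From all this the forecaster inferred a figure for the barrier. The forecaster concluded that the transition state would be late because the step should be uphill and the methyl should be largely detached before O8 could bond to C6. It guessed a well stretched C9-C6 and an already fairly short O8-C6 at that point.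

Back to the drawing. Partner A is `C[C:6]([CH3:9])=N`, which bears C6 and C9, and partner B is `C[C:5](N)=[O:8]`, which bears C5 and O8. C6 carries the imine nitrogen, C9 and a second methyl group; C5 carries the amino group, O8 and a methyl group. In the product, C5 holds C9, O8, the amino group and its own methyl group, and O8 links C5 to C6. C9-C6 breaks, C5-C9 forms, O8-C6 forms and C5-O8 drops to a single bond. The changing bonds link C5, C9, C6 and O8 in a ring of four atoms at the transition state. In the calculation, the path runs in one stage.

Now the energies. As a convention, barriers are counted from the complex of the two partners; unless something else is named they are given in electronic energy, in the gas phase, at ωB97M-V/def2-TZVP//B3LYP-D3(BJ)/def2-SVP. The step has a reaction energy in electronic energy between the minima at the two ends of the path at ωB97M-V/def2-TZVP//B3LYP-D3(BJ)/def2-SVP in the gas phase that comes to 11.5 kcal/mol. The cost of reaching the saddle point splits by partner, and the 99.5 kcal/mol of electronic energy to distort partner A, the 15.9 kcal/mol of electronic energy to distort partner B and the electronic interaction energy of -29.8 kcal/mol between them add up to the barrier of 85.6 kcal/mol in electronic energy above the separated molecules at B3LYP-D3(BJ)/def2-SVP in the gas phase. The electronic distortion energy of partner B at B3LYP-D3(BJ)/def2-SVP in the gas phase, 15.9 kcal/mol, is smaller than that of partner A, 99.5 kcal/mol. The headline figure of the calculation is a barrier of 99.3 kcal/mol in electronic energy above the complex of the two partners at ωB97M-V/def2-TZVP//B3LYP-D3(BJ)/def2-SVP in the gas phase. The blind forecast of 62.0 kcal/mol for the barrier in electronic energy above the complex of the two partners at ωB97M-V/def2-TZVP//B3LYP-D3(BJ)/def2-SVP in the gas phase lies 37.3 kcal/mol under the calculated value.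

Now the bond that has to break. C9-C6 goes from a C9-C6 distance of 1.50 Å at the reactant end of the path to a C9-C6 distance of 2.05 Å at the transition state. Concerning this bond, the forecast of 2.15 Å for C9-C6 is 0.10 Å longer than the calculated value and counts as a hit. Then comes O8-C6, with an O8-C6 distance of 1.52 Å and an O8-C6 distance of 1.38 Å at the product end of the path. For the carbon-oxygen contact, the blind forecast of 1.85 Å for O8-C6 at the transition state is 0.33 Å longer than the calculated value. C5-C9 has a C5-C9 distance of 2.32 Å and a C5-C9 distance of 1.53 Å at the product end of the path.

How far has each bond come? Here, by bond order is meant the Wiberg bond order in the IAO basis, by charge the IAO charge, at B3LYP-D3(BJ)/def2-SVP. The saddle point shows a bond order of 1.11 for C5-O8 at the transition state. O8-C6 has covered 73% of the way to its product bond order, and C9-C6 has covered 54% of the way to its product bond order. By this measure, the guess that the methyl would be largely detached before O8 could bond to C6 does not hold. C5-C9 has covered 27% of the way to its product bond order. Over the set, the three forming and breaking bonds have made 52% of their change in bond order on average. The blind forecast that the transition state would be late does not hold: the saddle point is central.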